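`C/[CH:8]=[C:3](C)\[C:6](N)=[CH:5]\N`

Take the ring of four reacting atoms at the saddle point: C8, C3, C6 and C5, in that order round, with C5 joined back to C8. Every bond that changes in this step lies among these four atoms, and you can find them in the reaction as drawn: `C/[CH:8]=[C:3](C)\[C:6](N)=[CH:5]\N>>C[CH:8]1[CH:5](N)[C:6](N)=[C:3]1C`. What changes in this step is this: a carbon-carbon bond forms, a carbon-carbon single bond becomes a double bond and two carbon-carbon double bonds become single bonds; the class of this step holds steps that start from one molecule, taken from a public data set and computed anew, that share one pattern of such changes with it. Of a structure only the changing bonds, and which of them have an atom in common, decide on membership; 10 non-hydrogen atoms is the largest member's size.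

What is the reactant? It is a diene, with a chain of four carbons running C8, C3, C6, C5, a double bond between C8 and C3, a second double bond between C6 and C5, and a single bond linking C3 to C6. What sits on those four atoms? C8 carries a methyl group and a hydrogen, C3 a methyl group, C6 an amino group, and C5 an amino group and a hydrogen. Which bonds change? C5-C8 forms, joining the two ends of the chain. C3-C6 rises to a double bond. C6-C5 drops to a single bond, and C3-C8 drops to a single bond. What is new in the product? It is a cyclobutene, a four-membered carbon ring with its one double bond at C3-C6, and C5 and C8 each now hold four single bonds.

B3LYP-D3(BJ)/def2-SVP, gas phase, for energies, geometries and harmonic frequencies alike; in this class one molecule passes through the saddle point, and both barriers count from the minimum at the reactant end of the path. To the electronic barrier is added the change in zero-point energy, the energy that a molecule's vibrations keep even at absolute zero. With zero-point energy the barrier of this step reads 32.3 kcal/mol, in electronic energy 33.5 kcal/mol: they differ by the correction, -1.2 kcal/mol. 344 steps of the class are counted: their median correction is -1.3 kcal/mol, and four of five run from -1.8 kcal/mol to -0.8 kcal/mol; this step's correction lies inside that range. An estimate for a further step of the class: its electronic barrier with 1.3 kcal/mol taken off, give or take 0.5 kcal/mol; at least four counted steps in five bear that out. Checked on this step itself: 32.2 kcal/mol from the rule, 32.3 kcal/mol from the calculation, a distance of 0.1 kcal/mol, inside the margin.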